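`CO[C:3](=O)[C@@:8]1(C)[CH:7]=[CH:5][CH:1]=[C:4]1CC#N`

C3-C8 has to break, and C3, the carbonyl carbon of the ester group, has to take up a new bond to a ring carbon. The reactant, `COC(=O)[C@@]1(C)C=CC=C1CC#N`, is a ring of five carbons holding two double bonds, with one saturated ring carbon that carries the ester group and a methyl group. In labelled form the same molecule is `CO[C:3](=O)[C@@:8]1(C)[CH:7]=[CH:5][CH:1]=[C:4]1CC#N`. C8 holds the ester group and the methyl group, C7 is one ring neighbour of C8 and bears a hydrogen, and C4 is the other ring neighbour and bears the cyanomethyl group. The fork lies at these two neighbours.

One path, the shift away from the group, is `CO[C:3](=O)[C@@:8]1(C)[CH:7]=[CH:5][CH:1]=[C:4]1CC#N>>CO[C:3](=O)[C@@H:7]1[C:8](C)=[C:4](CC#N)[CH:1]=[CH:5]1`. C3-C7 forms and C3-C8 breaks in the same step. Around the ring, C8-C4 rises to a double bond, C5-C1 rises to a double bond, C7-C5 drops to a single bond and C1-C4 drops to a single bond. The product is `CO[C:3](=O)[C@H:7]1[CH:5]=[CH:1][C:4](CC#N)=[C:8]1C`, in which C7 holds the ester group and its hydrogen.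

The other path, the shift onto the substituted carbon, is `CO[C:3](=O)[C@@:8]1(C)[CH:7]=[CH:5][CH:1]=[C:4]1CC#N>>CO[C:3](=O)[C@@:4]1(CC#N)[C:8](C)=[CH:7][CH:5]=[CH:1]1`. C3-C4 forms and C3-C8 breaks in the same step. Here C8-C7 rises to a double bond, C1-C5 rises to a double bond, C4-C1 drops to a single bond and C5-C7 drops to a single bond. The product is `CO[C:3](=O)[C@:4]1(CC#N)[CH:1]=[CH:5][CH:7]=[C:8]1C`, in which C4 carries the ester group and the cyanomethyl group on one carbon. The ring stays a ring of five carbons on each path. C8 keeps its methyl group on each path and joins a double bond.

Three questions stand open. How is C3 held between its old and new partners at each saddle point? How high is each barrier? And how do the two products compare in energy?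

Geometry comes first. For the shift away from the group, C3-C7 at the transition state of the shift away from the group path, 1.90 Å, and C3-C8, 1.91 Å, are about the same. For the shift onto the substituted carbon, C3-C4 at the transition state of the shift onto the substituted carbon path, 1.92 Å, and C3-C8, 1.94 Å, are about the same.

Now the heights of the two saddle points. What follows is electronic energy at ωB97M-V/def2-TZVP on geometries from B3LYP-D3(BJ)/def2-SVP in the gas phase wherever nothing else is named, with each barrier counted from the reactant at its lowest located minimum. The two paths share their starting structure, and their barriers can stand side by side. In the calculation, from the shift away from the group path to the shift onto the substituted carbon path the barrier in electronic energy above the reactant at its lowest located minimum at ωB97M-V/def2-TZVP//B3LYP-D3(BJ)/def2-SVP in the gas phase goes up by 1.9 kcal/mol, from 32.0 kcal/mol to 33.9 kcal/mol. The shift away from the group path is favoured over the shift onto the substituted carbon path, of the paths computed.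

What separates the two saddle points? Bond orders are Wiberg bond orders in the IAO basis, at B3LYP-D3(BJ)/def2-SVP. On that measure, the two paths are about the same in the mean share of their change in bond order that the two forming and breaking bonds have made and the synchronicity, all at the transition state. As for the position along each path, the transition state is central in both paths. As drawn, the difference between the paths lies at the receiving carbon: C7 carries a hydrogen and C4 carries the cyanomethyl group.

The products are isomers that differ in where the ester group stands and where the double bonds lie. For these two sides, the reaction energy in electronic energy between the separate, relaxed molecules of the two sides at ωB97M-V/def2-TZVP//B3LYP-D3(BJ)/def2-SVP in the gas phase on the shift away from the group path, -1.0 kcal/mol, and that on the shift onto the substituted carbon path, -0.1 kcal/mol, are about the same.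

One further comparison comes from the method that produced the geometries: the barrier in electronic energy above the reactant at its lowest located minimum at B3LYP-D3(BJ)/def2-SVP in the gas phase on the shift away from the group path, 29.8 kcal/mol, is lower than that on the shift onto the substituted carbon path, 31.1 kcal/mol.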